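Look at the reaction as drawn, `O=C1CC[N+:9](=[CH2:6])[N-:3]1.C[N:7]=[CH2:8]>>C[N:7]1[N:3]2C(=O)CC[N:9]2[CH2:6][CH2:8]1`, and name the bonds you have to make. Two bonds form: C6-C8 and N3-N7. C6-N9 drops to a single bond, and C8-N7 drops to a single bond too. Where do the new bonds land? C6 is the methylene end of the dipole, double-bonded to N9, which bears the positive formal charge, and N3 bears the negative one. C8 is the methylene end of the imine, and N7 carries its methyl group. N3 and N9 are bonded to each other on both sides of the arrow.

The step drawn here, read from left to right, is a 1,3-dipolar cycloaddition of an azomethine imine to an imine. This way round is computed here as a rival to the other one; whether partners of these two kinds take it in an experiment is not said here.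

The saddle point on this path is endo. How high is it? Is that one number or several? And what becomes of it when you change the kind of energy, the level, the medium?

Before any number, you need the convention. Barriers are counted from the separated molecules; unless something else is named they are given in electronic energy, in the gas phase, at ωB97M-V/def2-TZVP//B3LYP-D3(BJ)/def2-SVP.

Start from the bare electronic energy, where the calculation gives a barrier in electronic energy above the separated molecules at ωB97M-V/def2-TZVP//B3LYP-D3(BJ)/def2-SVP in the gas phase that comes to 22.0 kcal/mol. What does zero-point energy do? With it you arrive at a barrier in electronic energy with zero-point energy above the separated molecules at ωB97M-V/def2-TZVP//B3LYP-D3(BJ)/def2-SVP in the gas phase that comes to 23.8 kcal/mol. And enthalpy? Here the saddle point has a barrier in enthalpy above the separated molecules at ωB97M-V/def2-TZVP//B3LYP-D3(BJ)/def2-SVP in the gas phase that comes to 22.9 kcal/mol.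

Now a definition: the free energy of activation is the free energy of the saddle point minus that of the separated molecules, each in its standard state at the chosen temperature. In those terms the calculation places the step at a barrier in free energy (harmonic, 1 atm) above the separated molecules at ωB97M-V/def2-TZVP//B3LYP-D3(BJ)/def2-SVP in the gas phase that comes to 36.8 kcal/mol. Treat the low modes after Grimme and you have a barrier in free energy (low modes after Grimme, 1 atm) above the separated molecules at ωB97M-V/def2-TZVP//B3LYP-D3(BJ)/def2-SVP in the gas phase that comes to 36.7 kcal/mol. Switch the standard state and you have a barrier in free energy (harmonic, 1 M) above the separated molecules at ωB97M-V/def2-TZVP//B3LYP-D3(BJ)/def2-SVP in the gas phase that comes to 34.9 kcal/mol, and with both changes you have a barrier in free energy (low modes after Grimme, 1 M) above the separated molecules at ωB97M-V/def2-TZVP//B3LYP-D3(BJ)/def2-SVP in the gas phase that comes to 34.9 kcal/mol.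

Now keep the geometries and change the level: what happens to the electronic barrier? In the calculation, on the geometries optimised at B3LYP-D3(BJ)/def2-SVP, the saddle point's and those of the minima on both sides, the barrier in electronic energy above the separated molecules in the gas phase comes to 15.1 kcal/mol at B3LYP-D3(BJ)/def2-SVP, 17.0 kcal/mol at PBE0-D3(BJ)/def2-TZVP, 21.5 kcal/mol at ωB97X-D/def2-TZVP and 22.0 kcal/mol at ωB97M-V/def2-TZVP. What does each shift come to? Set against B3LYP-D3(BJ)/def2-SVP, PBE0-D3(BJ)/def2-TZVP//B3LYP-D3(BJ)/def2-SVP raises the barrier, counted from the separated molecules, by 1.9 kcal/mol, both in electronic energy in the gas phase. In the same way, set against B3LYP-D3(BJ)/def2-SVP, ωB97X-D/def2-TZVP//B3LYP-D3(BJ)/def2-SVP raises the barrier, counted from the separated molecules, by 6.4 kcal/mol, both in electronic energy in the gas phase.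

The last question is the medium: what does a continuum around the molecules do to the barrier? Going from the gas phase to a conductor-like polarizable continuum model of acetonitrile at B3LYP-D3(BJ)/def2-SVP, in electronic energy, raises the barrier, counted from the separated molecules, by 1.9 kcal/mol, and going from the gas phase to the SMD (solvation model based on density) continuum model of acetonitrile at B3LYP-D3(BJ)/def2-SVP, in electronic energy, moves the barrier, counted from the separated molecules, by 0.1 kcal/mol, which counts as about the same. For the second solvent, going from the gas phase to a conductor-like polarizable continuum model of toluene at B3LYP-D3(BJ)/def2-SVP, in electronic energy, raises the barrier, counted from the separated molecules, by 1.1 kcal/mol, and going from the gas phase to the SMD (solvation model based on density) continuum model of toluene at B3LYP-D3(BJ)/def2-SVP, in electronic energy, moves the barrier, counted from the separated molecules, by 0.2 kcal/mol, which counts as about the same.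

Where does the step lead? The path has a reaction energy of -2.5 kcal/mol in electronic energy between the minima at the two ends of the path at B3LYP-D3(BJ)/def2-SVP in the gas phase. The step has a reaction energy of -5.8 kcal/mol in electronic energy between the minima at the two ends of the path at ωB97M-V/def2-TZVP//B3LYP-D3(BJ)/def2-SVP in the gas phase.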